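`FC(F)(F)c1cccc([C@@H:2]([CH2:8][CH:4]=[CH2:1])[CH:6]=[CH2:3])c1`

Student: Which number is the barrier of this step, when one saddle point can be quoted in several ways?

Tutor: Begin with the groups. C2 carries a hydrogen and a phenyl ring that bears a trifluoromethyl group. Its two other neighbours are C6, which is doubly bonded to the methylene end C3, and the methylene C8, which is bonded to C4. C4 in turn carries the double bond to the methylene end C1. Here is the step as drawn: `FC(F)(F)c1cccc([C@@H:2]([CH2:8][CH:4]=[CH2:1])[CH:6]=[CH2:3])c1>>FC(F)(F)c1cccc(/[CH:2]=[CH:6]/[CH2:3][CH2:1][CH:4]=[CH2:8])c1`. C1-C3 forms and C8-C2 breaks. C4-C8 rises to a double bond, C2-C6 rises to a double bond, C1-C4 drops to a single bond, and C6-C3 drops to a single bond.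

The step drawn here, read from left to right, is a Cope rearrangement.

What needs settling now? How high is the saddle point, in what kind of energy is that height counted, and from which point does the count start?

For all that comes next, the level is ωB97M-V/def2-TZVP//B3LYP-D3(BJ)/def2-SVP in the gas phase, the energies are given in electronic energy and a barrier is counted from the reactant at its lowest located minimum, unless something else is named. The calculation finds a 35.6 kcal/mol barrier above the reactant at its lowest located minimum, in electronic energy at ωB97M-V/def2-TZVP//B3LYP-D3(BJ)/def2-SVP in the gas phase for this step.

Now go through the kinds of energy, one at a time. Zero-point energy is the vibrational energy that a molecule keeps even in its lowest vibrational state. With that term included, the step has a 34.9 kcal/mol barrier above the reactant at its lowest located minimum, in electronic energy with zero-point energy at ωB97M-V/def2-TZVP//B3LYP-D3(BJ)/def2-SVP in the gas phase. The next kind is enthalpy, and here the step has a 34.2 kcal/mol barrier above the reactant at its lowest located minimum, in enthalpy at ωB97M-V/def2-TZVP//B3LYP-D3(BJ)/def2-SVP in the gas phase. At B3LYP-D3(BJ)/def2-SVP in the gas phase, enthalpy in place of electronic energy lowers the barrier, counted from the reactant at its lowest located minimum, by 1.4 kcal/mol.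

Free energy comes after that, with a 36.6 kcal/mol barrier above the reactant at its lowest located minimum, in free energy (harmonic, 1 atm) at ωB97M-V/def2-TZVP//B3LYP-D3(BJ)/def2-SVP in the gas phase. At B3LYP-D3(BJ)/def2-SVP in the gas phase, free energy (harmonic, 1 atm) in place of electronic energy moves the barrier, counted from the reactant at its lowest located minimum, by 1.0 kcal/mol: the two values count as about the same. A separate treatment of the low modes brings a 35.9 kcal/mol barrier above the reactant at its lowest located minimum, in free energy (low modes after Grimme, 1 atm) at ωB97M-V/def2-TZVP//B3LYP-D3(BJ)/def2-SVP in the gas phase. The standard state is the remaining thing to vary among these kinds. At the other standard state, the harmonic treatment gives a 36.6 kcal/mol barrier above the reactant at its lowest located minimum, in free energy (harmonic, 1 M) at ωB97M-V/def2-TZVP//B3LYP-D3(BJ)/def2-SVP in the gas phase. The low-mode treatment there gives a 35.9 kcal/mol barrier above the reactant at its lowest located minimum, in free energy (low modes after Grimme, 1 M) at ωB97M-V/def2-TZVP//B3LYP-D3(BJ)/def2-SVP in the gas phase.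

Now the starting point: from where is the barrier counted? The minimum at the reactant end of the path is a starting point of its own, and from there the step has a 34.9 kcal/mol barrier above the minimum at the reactant end of the path, in electronic energy at ωB97M-V/def2-TZVP//B3LYP-D3(BJ)/def2-SVP in the gas phase.

Where does the step lead?

The step has a reaction energy that comes to -3.7 kcal/mol between the minima at the two ends of the path, in electronic energy at ωB97M-V/def2-TZVP//B3LYP-D3(BJ)/def2-SVP in the gas phase.

The path shows a reaction energy that comes to -6.1 kcal/mol between the minima at the two ends of the path, in electronic energy at B3LYP-D3(BJ)/def2-SVP in the gas phase.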